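The forecaster could see the drawn structures, the bonds that change, the level and the medium, and it could see no number of the calculation. The step as drawn is `[CH2:8]=[N+:9]=[N-:6].CC(C)(C)[C:7]#[CH:4]>>CC(C)(C)[C:7]1=[CH:4][N:6]=[N:9][CH2:8]1`. As drawn, from left to right, this step is a 1,3-dipolar cycloaddition of a diazo compound to an alkyne. Partner A is `[CH2:8]=[N+:9]=[N-:6]`, which bears N6, C8 and N9, and partner B is `[CH:4]#[C:7]C(C)(C)C`, which bears C4 and C7.

In partner A, C8 is the carbon end of the chain C8, N9, N6 and carries two hydrogens; N9 bears the formal positive charge and N6 the formal negative charge. In partner B, C7 carries the tert-butyl group and C4 is the terminal alkyne carbon with its hydrogen. Two bonds form, C8-C7 and N6-C4, and a ring of five atoms closes: C7, C4, N6, N9 and C8. C8-N9 drops to a single bond. In the drawn product C7 and C4 are joined by a double bond, as are N6 and N9.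

The forecaster pictured a single step, with C8 and N6 closing onto C7 and C4 together. It reasoned that the filled orbital of the diazo compound should be concentrated on C8. The tert-butyl group on C7 was thought to release electrons and to hinder the approach of C8. The forecaster expected both effects to push back the formation of C8-C7 and to raise the barrier. N6 should meet C4 at the more accessible site of the alkyne, which the forecaster also took for the more electron-poor one, probably wrongly, since an alkyl group on C7 tends to make C4 the more electron-rich carbon. The forecaster inferred that the two forming bonds should have similar lengths at the transition state. It expected C8-C7 to be marginally shorter because C8 should still be the stronger nucleophile. The forecaster judged the transition state to be central because the forming bonds should already be partway contracted from van der Waals contact.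

The saddle point in the calculation has a single imaginary frequency of 456i cm-1, and along the path the bonds change in one stage. There the reacting atoms form a ring of five atoms. The optimised structure has a C8-C7 distance of 2.29 Å at the transition state. The forecast of 2.30 Å for C8-C7 came out 0.01 Å too long, which counts as a hit. The same structure has an N6-C4 distance of 2.30 Å. The forecast of 2.35 Å for N6-C4 came out 0.05 Å too long, which counts as a hit. In the finished ring the computed structure has a C8-C7 distance of 1.50 Å at the product end of the path and an N6-C4 distance of 1.42 Å. C8-C7 makes up 62% of the stretching of the two forming bonds in the imaginary mode, and N6-C4 makes up 38% of the stretching of the two forming bonds in the imaginary mode.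

How far have the bonds come at the saddle point? Charges are IAO charges and bond orders are Wiberg bond orders in the IAO basis, at B3LYP-D3(BJ)/def2-SVP. The two new contacts show a bond order of 0.30 for C8-C7 at the transition state and a bond order of 0.26 for N6-C4. Within the partners the calculation has a bond order of 1.32 for C8-N9, a bond order of 2.57 for C7-C4 and a bond order of 2.30 for N9-N6. C8-C7 stands at 29% of its change in bond order, and N6-C4 stands at 23% of its change in bond order. On average the two forming bonds stand at 26% of their change in bond order. The saddle point carries a synchronicity of 0.89 at the transition state. On its position along the path, the blind forecast that the transition state would be central does not hold: this is an early transition state.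

The energies come next. Energies are given in electronic energy at ωB97M-V/def2-TZVP//B3LYP-D3(BJ)/def2-SVP in the gas phase and a barrier is counted from the complex of the two partners, unless something else is named. The step as a whole carries a -53.8 kcal/mol reaction energy between the minima at the two ends of the path, in electronic energy at ωB97M-V/def2-TZVP//B3LYP-D3(BJ)/def2-SVP in the gas phase. Both partners pay for the shape they take at the saddle point. The electronic distortion energy of partner A at B3LYP-D3(BJ)/def2-SVP in the gas phase, 16.7 kcal/mol, is larger than that of partner B, 11.7 kcal/mol. Against that cost stands the attraction between the two partners. The 16.7 kcal/mol of electronic energy to distort partner A, the 11.7 kcal/mol of electronic energy to distort partner B and the electronic interaction energy of -12.9 kcal/mol between them add up to the barrier of 15.5 kcal/mol in electronic energy above the separated molecules at B3LYP-D3(BJ)/def2-SVP in the gas phase. From the complex, the climb comes to a barrier of 21.0 kcal/mol above the complex of the two partners, in electronic energy at ωB97M-V/def2-TZVP//B3LYP-D3(BJ)/def2-SVP in the gas phase. The blind forecast of 17.0 kcal/mol for the barrier in electronic energy above the complex of the two partners at ωB97M-V/def2-TZVP//B3LYP-D3(BJ)/def2-SVP in the gas phase came out 4.0 kcal/mol too low.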